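In `N#C[C:7]1=[C:11](C#N)[C@@:9]2(c3ccco3)[CH:8]=[CH:1][C@@H:4]1[CH2:10][CH2:2]2>>N#C[c:7]1[c:11](C#N)[c:9](-c2ccco2)[cH:8][cH:1][cH:4]1.[CH2:10]=[CH2:2]`, the bridgehead C9 carries a furyl group, the bridgehead C4 carries a hydrogen, and the alkene carbons C7 and C11 each carry a cyano group. The methylene carbons C10 and C2 form a saturated bridge between C9 and C4, and C8 and C1 form a second double bond. The bonds C9-C2 and C4-C10 break. C10 and C2 leave as ethylene, and a benzene ring remains that bears two cyano groups and the furyl group.

The step drawn here, read from left to right, is a retro-Diels-Alder loss of an alkene from a bicyclooctadiene to an arene.

The forecaster reasoned that two strong carbon-carbon single bonds must lengthen before the new ring repays anything. It thought that the furyl group should assist the stretching of C9-C2. It judged that the pair of cyano groups should ease the cleavage as well. For the reaction energy, the forecaster reasoned that two single bonds are traded for one pi bond in ethylene and the new benzene ring. It expected the reaction to release energy, with help from the conjugating groups.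

The first question is how high the saddle point lies. Barriers are counted from the reactant at its lowest located minimum; unless something else is named they are given in electronic energy, in the gas phase, at ωB97M-V/def2-TZVP//B3LYP-D3(BJ)/def2-SVP. The calculation arrives at a barrier in electronic energy above the reactant at its lowest located minimum at ωB97M-V/def2-TZVP//B3LYP-D3(BJ)/def2-SVP in the gas phase that comes to 34.0 kcal/mol. The blind forecast of 37.0 kcal/mol for the barrier in electronic energy above the reactant at its lowest located minimum at ωB97M-V/def2-TZVP//B3LYP-D3(BJ)/def2-SVP in the gas phase lies 3.0 kcal/mol over the calculated value.

The same saddle point can also be quoted in other kinds of energy. Next comes a barrier in electronic energy with zero-point energy above the reactant at its lowest located minimum at ωB97M-V/def2-TZVP//B3LYP-D3(BJ)/def2-SVP in the gas phase that comes to 31.4 kcal/mol. The enthalpy of activation is the heat content of the saddle point minus that of the reactant, with the vibrational, rotational and translational energy of each included. For this kind of energy, the step shows a barrier in enthalpy above the reactant at its lowest located minimum at ωB97M-V/def2-TZVP//B3LYP-D3(BJ)/def2-SVP in the gas phase that comes to 31.7 kcal/mol. The harmonic treatment of free energy yields a barrier in free energy (harmonic, 1 atm) above the reactant at its lowest located minimum at ωB97M-V/def2-TZVP//B3LYP-D3(BJ)/def2-SVP in the gas phase that comes to 31.1 kcal/mol. A separate treatment of the low modes yields a barrier in free energy (low modes after Grimme, 1 atm) above the reactant at its lowest located minimum at ωB97M-V/def2-TZVP//B3LYP-D3(BJ)/def2-SVP in the gas phase that comes to 31.1 kcal/mol. Changing the standard state gives a barrier in free energy (harmonic, 1 M) above the reactant at its lowest located minimum at ωB97M-V/def2-TZVP//B3LYP-D3(BJ)/def2-SVP in the gas phase that comes to 31.1 kcal/mol. With both changes applied, the step has a barrier in free energy (low modes after Grimme, 1 M) above the reactant at its lowest located minimum at ωB97M-V/def2-TZVP//B3LYP-D3(BJ)/def2-SVP in the gas phase that comes to 31.1 kcal/mol.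

The geometries can stay fixed while the method changes. With the saddle point and the minima on both sides kept as optimised at B3LYP-D3(BJ)/def2-SVP, the barrier in electronic energy above the reactant at its lowest located minimum in the gas phase comes to 25.9 kcal/mol at B3LYP-D3(BJ)/def2-SVP, 30.8 kcal/mol at M06-2X/6-311+G(d,p), 35.6 kcal/mol at ωB97X-D/def2-SVP and 34.0 kcal/mol at ωB97M-V/def2-TZVP. Set against the level of the geometries, going from B3LYP-D3(BJ)/def2-SVP to M06-2X/6-311+G(d,p)//B3LYP-D3(BJ)/def2-SVP, in electronic energy in the gas phase, raises the barrier, counted from the reactant at its lowest located minimum, by 4.9 kcal/mol. The second comparison runs the same way: going from B3LYP-D3(BJ)/def2-SVP to ωB97X-D/def2-SVP//B3LYP-D3(BJ)/def2-SVP, in electronic energy in the gas phase, raises the barrier, counted from the reactant at its lowest located minimum, by 9.7 kcal/mol.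

Continuum treatments of the surrounding medium come last. Going from the gas phase to a conductor-like polarizable continuum model of acetonitrile at B3LYP-D3(BJ)/def2-SVP, in electronic energy, moves the barrier, counted from the reactant at its lowest located minimum, by 0.5 kcal/mol, which counts as about the same. The second model of that medium is the next case: going from the gas phase to the SMD (solvation model based on density) continuum model of acetonitrile at B3LYP-D3(BJ)/def2-SVP, in electronic energy, moves the barrier, counted from the reactant at its lowest located minimum, by 1.0 kcal/mol, which counts as about the same. Going from the gas phase to a conductor-like polarizable continuum model of toluene at B3LYP-D3(BJ)/def2-SVP, in electronic energy, moves the barrier, counted from the reactant at its lowest located minimum, by 0.3 kcal/mol, which counts as about the same. The last case is this: going from the gas phase to the SMD (solvation model based on density) continuum model of toluene at B3LYP-D3(BJ)/def2-SVP, in electronic energy, moves the barrier, counted from the reactant at its lowest located minimum, by 0.7 kcal/mol, which counts as about the same.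

The path then ends in the products. It closes with a reaction energy of -0.8 kcal/mol in electronic energy between the minima at the two ends of the path at ωB97M-V/def2-TZVP//B3LYP-D3(BJ)/def2-SVP in the gas phase. The geometry method has a reaction energy of -7.6 kcal/mol in electronic energy between the minima at the two ends of the path at B3LYP-D3(BJ)/def2-SVP in the gas phase. The two molecules show a reaction energy of 2.8 kcal/mol in electronic energy between the separate, relaxed molecules of the two sides at ωB97M-V/def2-TZVP//B3LYP-D3(BJ)/def2-SVP in the gas phase. As for the energy balance of the step, the blind forecast of -6.0 kcal/mol for the reaction energy in electronic energy between the separate, relaxed molecules of the two sides at ωB97M-V/def2-TZVP//B3LYP-D3(BJ)/def2-SVP in the gas phase lies 8.8 kcal/mol under the calculated value.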